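The forecaster had the drawn structures and the question in front of it, and none of the calculated numbers. The reaction as drawn is `CO[c:2]1c(c(c[cH:9][cH:7]1)OC)-c1oc(-c2ccc(S(N)(=O)=O)cc2)nn1.F[C:1](F)F>>o1c(nnc1C1=[C:2](OC)[C@@H:7]([C:1](F)(F)F)[CH:9]C=C1OC)-c1ccc(S(=O)(N)=O)cc1`. The change drawn is an attack of a small carbon radical on a carbon of a six-membered aromatic ring.

Reading the drawing comes first. The six-membered ring of the substrate carries two methoxy groups, one of them on C2, and between them sits the carbon bearing a five-membered ring with two nitrogens and one oxygen. That ring carries in turn a benzene ring with a sulfonamide group. C7 is the ring carbon next to C2 and bears a hydrogen, and C9 on its other side bears one too. The new bond C7-C1 forms between C7 and the radical carbon, which carries three fluorines. In the product C7 holds its hydrogen and the trifluoromethyl group, and the unpaired electron is drawn on C9. C7-C9 and C2-C7 drop to single bonds.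

The forecaster pictured the trifluoromethyl radical as strongly electrophilic and expected it to form a strong bond. It reasoned that the addition would release energy despite the loss of the aromatic ring. It thought the two methoxy groups would outweigh the pull of the five-membered ring and the remote sulfonamide-bearing ring. It expected the unpaired electron in the adduct to spread onto both oxygen-bearing carbons, which should help the product and the transition state as well. The forecaster concluded that such an addition should have an early transition state. It expected the forming bond to remain long there. The forecaster reasoned that the oxygen donors would bring the barrier under that of plain benzene, and that attraction between the radical and so large a molecule would bring the energy down further. It expected a barrier that stayed positive.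

For the energies, counting starts at the separated molecules, with gas-phase electronic energy. A neural network potential named OrbMol v2 gave coordinates and energies.

How high is the climb for the radical to reach C7? The addition comes with a 2.6 kcal/mol barrier. The blind forecast of 2.0 kcal/mol for the barrier came out 0.6 kcal/mol too low. On the balance of the step, the calculation yields a reaction energy that comes to -21.3 kcal/mol between the separate, relaxed molecules of both sides. The path started from one initial conformer.

Next come the ring bonds around C7. The optimised substrate has a C7-C9 separation of 1.39 Å at the path's start and C2-C7 at 1.39 Å in the path's first minimum. The transition state has C7-C9 measuring 1.42 Å at the saddle point and C2-C7 at 1.42 Å in the transition state. In the product they come to C7-C9 at 1.50 Å in the path's last minimum and C2-C7 at 1.50 Å at the product end of the path.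

Last is the new bond to the radical carbon. The product shows a C7-C1 distance of 1.54 Å at the path's product end, and the saddle point shows C7-C1 measuring 2.17 Å in the transition state. The guess of 2.30 Å for C7-C1 proved 0.13 Å too long. The potential mimics ωB97M-V in def2-TZVPD. To match DFT on steps of this kind, the energy of the separated reactants was raised by four tenths of a kcal/mol.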